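`C[NH:6][NH:5][CH:7](N)[CH:1](N)O`

The bond C1-H6 has to form, and the bonds C1-C7 and N6-H6 have to break, in `C[NH:6][NH:5][CH:7](N)[CH:1](N)O>>C/[N:6]=[NH+:5]\[CH-:7]N.N[CH2:1]O`. In this step a carbon-hydrogen bond forms, a carbon-carbon bond breaks, a hydrogen-nitrogen bond breaks and a nitrogen-nitrogen single bond becomes a double bond; the steps of its class, steps that start from one molecule, taken from a public data set and computed anew, all share this pattern of bonds between the same elements. Membership goes by the changing bonds and by which of them share an atom, not by what else the molecule bears; the largest member has 10 non-hydrogen atoms. The reactant is a single neutral open chain with no ring, running from a methyl group through N6 and N5 to C7 and on to C1. N6 bears the methyl group and H6, and N5 bears one hydrogen. C7 carries an amino group and one hydrogen. C1 carries an amino group, a hydroxyl group and one hydrogen. The bond C1-C7 breaks, which cuts the chain into two molecules. H6 leaves N6 as N6-H6 breaks, and it ends on C1 through the new bond C1-H6. One product is drawn with a double bond between N5 and N6, with a formal positive charge on N5 and a formal negative charge on C7, so that it is neutral overall while its two neighbouring atoms carry opposite formal charges. The other product is aminomethanol, in which C1 holds two hydrogens, one of them the former H6. Gas phase, electronic energies, barriers from the minimum at the reactant end of the path; the geometries come from B3LYP-D3(BJ)/def2-SVP. 67.7 kcal/mol at M06-2X/def2-TZVP, 68.0 kcal/mol at ωB97M-V/def2-TZVP: this step's barrier moves by +0.3 kcal/mol between the two. Eight of ten of the 57 steps of its class computed alike show a move between -0.5 kcal/mol and +0.4 kcal/mol, with a median of 0.0 kcal/mol: this step lies inside that span. A small median move, 0.0 kcal/mol: the allowance is what to mind; take the barrier at M06-2X/def2-TZVP of a next step computed alike and add the median of its class; the barrier at ωB97M-V/def2-TZVP should lie within 0.5 kcal/mol of that: it held in eight of ten or more of these steps. Taken as it is, this step's barrier at M06-2X/def2-TZVP misses the one at ωB97M-V/def2-TZVP by 0.3 kcal/mol; adding the median gives 67.7 kcal/mol and leaves 0.3 kcal/mol: within the allowance. The 57 steps counted include this step.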